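Let us put on the board what the forecaster could see: two structures, the bonds that change, the level and the medium. It saw no energy, no length, no charge and no other number of the calculation. Here is the step as drawn: `CCC[C:7]#[N+:8][S-:2].C=CC[CH:5]=[CH2:9]>>C=CC[C@H:5]1[S:2][N:8]=[C:7](CCC)[CH2:9]1`.

The step drawn here, read from left to right, is a 1,3-dipolar cycloaddition of a nitrile sulfide to an alkene.

Partner A is `CCC[C:7]#[N+:8][S-:2]`, which bears S2, C7 and N8, and partner B is `C=CC[CH:5]=[CH2:9]`, which bears C5 and C9.

Let us read the drawing slowly. In partner A, S2 is bonded to N8, and N8 is joined to C7 by a triple bond. The drawing gives N8 a formal plus charge and S2 a formal minus charge, and C7 carries the propyl group. In partner B, C9 is a terminal methylene and C5 is its neighbour in the double bond. C5 also carries the allyl group, whose own double bond passes unchanged into the product. Two bonds form, C7-C9 and S2-C5. C9-C5 drops to a single bond, and C7-N8 is drawn triple on the left and double on the right. The product has a five-membered ring holding sulfur, nitrogen and three carbons.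

What would somebody with only this drawing say? The forecaster reasoned that a nitrile sulfide is a reactive, unstabilised partner, so the electronic barrier should be modest. It reasoned that bringing two molecules into one transition state should add an entropy cost in free energy. The forecaster concluded that the free-energy barrier should be the electronic barrier plus that cost. The forecaster expected a strongly exothermic closure, with two sigma bonds gained for two pi bonds. It judged that the transition state should therefore be early. The forecaster pictured the sulfur-carbon bond as long and soft. It expected a tighter C7-C9 contact and a wider S2-C5 contact at the transition state.

Now we turn to the calculation, and first we fix our terms: unless something else is named, an energy here is a free energy (harmonic, 1 M) at PBE0-D3(BJ)/def2-TZVP on geometries from B3LYP-D3(BJ)/def2-SVP in the gas phase, and a barrier is counted from the separated molecules. We begin with the frontier orbitals of the two partners. The gap from the HOMO of partner B to the LUMO of partner A at B3LYP-D3(BJ)/def2-SVP, 6.8 eV, is larger than the gap from the HOMO of partner A to the LUMO of partner B at B3LYP-D3(BJ)/def2-SVP, 5.5 eV.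

What does it cost to bring the partners into shape for the saddle point, and what comes back from their contact? The 13.7 kcal/mol of electronic energy to distort partner A, the 4.6 kcal/mol of electronic energy to distort partner B and the electronic interaction energy of -14.2 kcal/mol between them add up to the barrier of 4.1 kcal/mol in electronic energy above the separated molecules at B3LYP-D3(BJ)/def2-SVP in the gas phase.

Over to free energy, where the calculation arrives at a barrier in free energy (harmonic, 1 M) above the separated molecules at PBE0-D3(BJ)/def2-TZVP//B3LYP-D3(BJ)/def2-SVP in the gas phase that comes to 16.3 kcal/mol. The blind forecast of 23.0 kcal/mol for the barrier in free energy (harmonic, 1 M) above the separated molecules at PBE0-D3(BJ)/def2-TZVP//B3LYP-D3(BJ)/def2-SVP in the gas phase lies 6.7 kcal/mol over the calculated value.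

On the far side of the saddle point we write down a -37.0 kcal/mol reaction energy in free energy (harmonic, 1 M) between the separate, relaxed molecules of the two sides at PBE0-D3(BJ)/def2-TZVP//B3LYP-D3(BJ)/def2-SVP in the gas phase.

Now let us look at the geometry. The path has a single stage, and its saddle point carries a single imaginary frequency of 333i cm-1. Of the stretching of the two forming bonds in the imaginary mode, C7-C9 makes up 78%.

We take the carbon-carbon contact first. The product has C7-C9 measuring 1.52 Å at the product end of the path, and the optimised saddle point has C7-C9 measuring 2.22 Å at the transition state. The forecast of 2.20 Å for C7-C9 is 0.02 Å shorter than the calculated value and counts as a hit.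

On the sulfur side, we write S2-C5 measuring 1.86 Å at the product end of the path, and beside it S2-C5 measuring 2.81 Å at the transition state. The forecast of 2.55 Å for S2-C5 is 0.26 Å shorter than the calculated value.

How far has the bonding come at that point? We need one more convention: charges are IAO charges and bond orders are Wiberg bond orders in the IAO basis, at B3LYP-D3(BJ)/def2-SVP. The saddle point shows a C7-C9 bond order of 0.29 at the transition state and an S2-C5 bond order of 0.24. In the two bonds already present in the partners, we read a C7-N8 bond order of 2.19 and a C9-C5 bond order of 1.66. For the sulfur atom we put side by side S2 with a charge of -0.14 e at the reactant end of the path and S2 with a charge of -0.03 e at the transition state. Across the two partners the saddle point has a net charge of 0.01 e on partner A at the transition state and a net charge of -0.01 e on partner B at the transition state.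

We can now put the bond orders on a common scale. C7-C9 has made 29% of its change in bond order at the transition state, and S2-C5 has made 25% of its change in bond order. The two forming bonds have made 27% of their change in bond order on average. The blind forecast that the transition state would be early holds: this is an early transition state.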